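`O=c1o[cH:7][c:3](-c2ccccc2)[cH:8][cH:6]1.[CH:2]#[CH:5]>>O=C1O[C@H:7]2[C:3](c3ccccc3)=[CH:8][C@@H:6]1[CH:2]=[CH:5]2`

`O=c1o[cH:7][c:3](-c2ccccc2)[cH:8][cH:6]1.FC(F)[C:2]#[CH:5]>>O=C1O[C@@H:7]2[C:3](c3ccccc3)=[CH:8][C@H:6]1[C:2](C(F)F)=[CH:5]2`

Each of the two reactions drawn here, read from left to right, is a Diels-Alder reaction of a 2-pyrone with an alkyne.

The hydrogen member and the difluoromethyl member share one diene, a pyrone: a six-membered lactone ring of the carbonyl carbon, the ring oxygen, C7, C3, C8 and C6, with a phenyl group on C3. C7 is bonded to the ring oxygen and C6 to the carbonyl carbon, and these two carbons are the ends of the diene. The partner in each reaction is a terminal alkyne with the triple bond C2-C5, and C5 carries a hydrogen atom in both members. Two bonds form, C6-C2 and C7-C5, and no bond breaks as drawn. In the former pyrone ring, C6-C8 and C3-C7 each drop to a single bond and C8-C3 rises to a double bond. The triple bond C2-C5 becomes a double bond. The one group that is changed stands on C2: a hydrogen atom in the hydrogen member, whose alkyne is ethyne, and a difluoromethyl group in the difluoromethyl member. C2 is itself a reacting atom, one end of the new bond C6-C2. Each product is a bicyclic lactone with C6 and C7 as bridgeheads, joined by three bridges of two atoms each: the carbonyl carbon with the ring oxygen, C8 with C3, and C2 with C5.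

The level and the medium stay the same throughout: B3LYP-D3(BJ)/def2-SVP, in the gas phase; for either member a barrier is the height above the separated molecules; both kinds of energy rest on the geometries computed at B3LYP-D3(BJ)/def2-SVP, and the harmonic frequencies are computed there too; two barriers that lie 1.0 kcal/mol or less apart count as too close to call; 298.15 K and 1 atm, ideal gas, are the conditions of the free energies; the free energy, unlike the electronic energy, counts that two separate molecules give up free motion to reach one saddle point.

In electronic energy the barrier is 17.6 kcal/mol for the hydrogen member and 14.0 kcal/mol for the difluoromethyl member, a gap of 3.6 kcal/mol with the difluoromethyl member as the lower.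

The hydrogen member's barrier stands at 29.1 kcal/mol and the difluoromethyl member's at 27.6 kcal/mol in free energy; the difluoromethyl member's is the lower by 1.5 kcal/mol.

The hydrogen member's barrier moves by +11.5 kcal/mol from electronic energy to free energy, the difluoromethyl member's by +13.6 kcal/mol; with its sign, as the difluoromethyl member's barrier less the hydrogen member's, the gap reads -3.6 kcal/mol and then -1.5 kcal/mol: a move of 2.1 kcal/mol.

For the 533 pairs counted in this class, which 315 reactions make up, by size, the median move is 13.3 kcal/mol for a barrier and 0.6 kcal/mol for a gap, and eight gaps of ten move by 1.9 kcal/mol or less; the order that is called in electronic energy, in 344 pairs, stands in free energy in 265, is turned round in 4 and is too close to call in 75; this pair is among those counted.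

If a further pair of this class is in question, take the gap in electronic energy as the estimate of the gap in free energy, usually to within 1.9 kcal/mol; against a gap's 0.6 kcal/mol, a barrier's own median move is 13.3 kcal/mol: twice as much or more; these numbers are on the change of the kind of energy alone, not on how true the harmonic treatment is.

With 2.1 kcal/mol, the move of this pair's gap lies beyond the allowance of 1.9 kcal/mol; and the order stands: the lower barrier is the difluoromethyl member's in electronic energy and in free energy.

How often such an estimate holds was counted on some computed cases of the class; for further cases it may hold less often.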